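This case opens with the frontier orbitals of two molecules: partner A is `Cl[c:7]1nc[cH:3][n:9][n:2]1`, which bears N2, C3, C7 and N9, and partner B is `[CH:1]#[C:4]CC(OC)OC`, which bears C1 and C4. The calculation places the HOMO of partner A at -7.0 eV at B3LYP-D3(BJ)/def2-SVP and the LUMO of partner A at -2.6 eV at B3LYP-D3(BJ)/def2-SVP. Beside them stand the HOMO of partner B at -7.3 eV at B3LYP-D3(BJ)/def2-SVP and the LUMO of partner B at 1.1 eV at B3LYP-D3(BJ)/def2-SVP. Which pairing of a filled with an empty orbital has the narrower gap? Here the gap from the HOMO of partner B to the LUMO of partner A at B3LYP-D3(BJ)/def2-SVP, 4.7 eV, is smaller than the gap from the HOMO of partner A to the LUMO of partner B at B3LYP-D3(BJ)/def2-SVP, 8.1 eV.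

The step as drawn runs `Cl[c:7]1nc[cH:3][n:9][n:2]1.COC(C[C:4]#[CH:1])OC>>COC(C[c:4]1[c:7](Cl)nc[cH:3][cH:1]1)OC.[N:9]#[N:2]`. The step drawn here, read from left to right, is a Diels-Alder reaction of a triazine or pyridazine with an alkyne in which dinitrogen leaves in the same kinetic step. From the saddle point the path followed at this level leads down to the aromatic ring and dinitrogen and passes the bicyclic adduct's geometry without stopping at a minimum.

Partner A is a six-membered ring with three nitrogen atoms. Chlorine sits on C7, between N2 and the third ring nitrogen, while C3 carries a hydrogen and is bonded to N9. Partner B ends in a carbon-carbon triple bond: C1 carries a hydrogen, and C4 carries a methylene group attached to a carbon with two methoxy groups. Reading the two sides against each other, two bonds form, C7-C4 and C3-C1, and two break, C7-N2 and N9-C3. N2 and N9 stay joined and leave as dinitrogen. The product ring is again six-membered, with one nitrogen atom, and its chlorine-bearing C7 is now bonded to C4, the carbon with the side chain. Four bonds are therefore in play. How long is each at the saddle point, and how far has each come? Does the ring of partner A already give way there, and where between the two ends does the saddle point lie?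

The optimised structure has a single imaginary frequency of 504i cm-1 and shows C7-C4 at 2.34 Å and C3-C1 at 2.05 Å and C7-N2 at 1.38 Å and N9-C3 at 1.39 Å at the transition state. The two ring bonds start from C7-N2 at 1.33 Å at the reactant end of the path and N9-C3 at 1.33 Å. The new bonds end as C7-C4 at 1.41 Å at the product end of the path and C3-C1 at 1.40 Å.

Lengths alone leave the progress of each bond open. The bond orders are of Wiberg's kind, in the IAO basis and the charges are IAO charges, at B3LYP-D3(BJ)/def2-SVP. C7-C4 has covered 20% of the way to its product bond order at the transition state, and C3-C1 has covered 29% of the way to its product bond order. For the two bonds that break, C7-N2 has covered 13% of the way to its product bond order, and N9-C3 has covered 17% of the way to its product bond order. On average the four forming and breaking bonds stand at 20% of their change in bond order, and the saddle point is early.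

In what sequence do the bonds change? Along the path C7-N2 lags behind C3-C1, and along the path C7-C4 changes before N9-C3. Of the two ring bonds, along the path N9-C3 and C7-N2 change together. The path runs in two stages through a single transition state, with no minimum between them.

What moves in the imaginary mode? C3-C1 makes up 63% of the stretching of the four forming and breaking bonds in the imaginary mode, and C7-C4 makes up 34% of the stretching of the four forming and breaking bonds in the imaginary mode.

Which partner gives electrons on the way to the saddle point? Partner B has given up 0.09 e of charge at the transition state, and partner A has taken up 0.09 e of charge at the transition state. At the hydrogen-bearing end of the triple bond, the calculation sets a charge of -0.26 e on C1 at the reactant end of the path beside a charge of -0.20 e on C1 at the transition state.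

How high is the climb to this structure? The level is PBE0-D3(BJ)/def2-TZVP//B3LYP-D3(BJ)/def2-SVP in the gas phase, the energies are given in electronic energy and a barrier is counted from the separated molecules, unless something else is named. In the calculation, the barrier in electronic energy above the separated molecules in the gas phase, always with the saddle point and the minima on both sides as optimised at B3LYP-D3(BJ)/def2-SVP, comes to 18.2 kcal/mol at B3LYP-D3(BJ)/def2-SVP, 23.4 kcal/mol at M06-2X/def2-TZVP, 15.2 kcal/mol at PBE0-D3(BJ)/def2-SVP, 23.6 kcal/mol at ωB97X-D/6-311+G(d,p) and 18.5 kcal/mol at PBE0-D3(BJ)/def2-TZVP. What does a continuum medium do to that climb? The barrier, counted from the separated molecules, rises by 2.4 kcal/mol on the way from the gas phase into the SMD (solvation model based on density) continuum model of acetonitrile, at B3LYP-D3(BJ)/def2-SVP, in electronic energy.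

Where does the step end? The separated products lie at a reaction energy of -102.2 kcal/mol in electronic energy between the separate, relaxed molecules of the two sides at PBE0-D3(BJ)/def2-TZVP//B3LYP-D3(BJ)/def2-SVP in the gas phase.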